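`[H]/N=[CH:4]/[CH2:3][CH:8](O)[CH:9]=O`

Which bonds change in the ring of four reacting atoms, C3, C4, C9 and C8, at the saddle point of the step `[H]/N=[CH:4]/[CH2:3][CH:8](O)[CH:9]=O>>O[CH:8]=[CH2:3].[H]/N=[CH:4]/[CH:9]=O`? What changes in this step is this: a carbon-carbon bond forms, two carbon-carbon bonds break and a carbon-carbon single bond becomes a double bond; the class of this step holds steps that start from one molecule, taken from two public data sets and computed anew, that share one pattern of such changes with it. In the steps of one class the same bonds change and the same ones share an atom; the members have at most 10 non-hydrogen atoms. The reactant is one open chain of four carbons, read in the order C4, C3, C8, C9. C4 is the imine carbon: it carries one hydrogen and a double bond to a nitrogen, and that nitrogen bears one hydrogen. C3 is a methylene group joined to C4 and C8. C8 carries one hydrogen and a hydroxyl group. C9 is the aldehyde carbon at the other end of the chain, with one hydrogen and a double bond to oxygen. All four reacting atoms are carbon, and none carries a formal charge. C9-C4 forms between the two ends of the chain. C8-C9 breaks, and C3-C4 breaks. C8-C3 rises to a double bond. One molecule becomes two. One product is an enol that holds the new double bond: C8 now bears the hydroxyl group, one hydrogen and C3, and C3 is a methylene end. In the other product, C4 now bears C9, and an imine carbon stands joined to an aldehyde carbon. One level throughout, B3LYP-D3(BJ)/def2-SVP, geometries and harmonic frequencies included; 298.15 K, an ideal gas at 1 atm; in this class one molecule passes through the saddle point; each barrier is taken from the minimum at the reactant end of the path. Zero-point energy, thermal enthalpy and entropy all change on the way up; the first two changes, and minus the temperature times the third, make the electronic barrier a free energy of activation. This step's barrier: 95.3 kcal/mol in electronic energy, 91.7 kcal/mol in free energy; the correction is -3.6 kcal/mol. One molecule keeps its translation and nearly all its rotation: the entropy term alone comes to -0.3 kcal/mol. Counted over 406 of the class's steps, the correction has a median of -2.1 kcal/mol; the middle four fifths reach from -3.5 kcal/mol to -1.0 kcal/mol; the step told here lies under that range. On a further step of the class take 2.1 kcal/mol off the electronic barrier and keep a margin of 1.4 kcal/mol: that held in at least four of five counted steps. Here: 95.3 kcal/mol less 2.1 kcal/mol leaves 93.2 kcal/mol, against 91.7 kcal/mol computed: 1.5 kcal/mol apart, outside the margin.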